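At the reactant end of the path no bond has begun to change, and two separate molecules stand there: `[CH:7]#[N+:1][CH2-:5]` and `CC(C)(C)[C:3]#[C:6]C`. Drawn from end to end, the step reads `[CH:7]#[N+:1][CH2-:5].CC(C)(C)[C:3]#[C:6]C>>CC(C)(C)[C:3]1=[C:6](C)[CH:7]=[N:1][CH2:5]1`. As drawn, from left to right, this step is a 1,3-dipolar cycloaddition of a nitrile ylide to an alkyne.

What does the nitrile ylide bring to the reaction? Its reacting part is a chain of three atoms, C7, N1 and C5. C7 carries one hydrogen and no other group, and a triple bond joins it to N1. N1 sits in the middle of the chain, bears the formal positive charge and carries no hydrogen. C5 is a methylene end with two hydrogens, and it bears the formal negative charge. Both ends of the chain are thus free of any group except hydrogen.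

What does the alkyne bring? Its reacting atoms are C3 and C6, joined by a triple bond, and neither carries a hydrogen. C3 bears a tert-butyl group, a carbon with three methyl groups on it. C6 bears one methyl group. The two alkyne carbons therefore differ in what stands on them, and it matters which end of the chain meets which carbon.

Which atoms meet? Two bonds form. C7-C6 joins the hydrogen-bearing end of the chain to the alkyne carbon with the methyl group. C5-C3 joins the methylene end to the alkyne carbon with the tert-butyl group. No bond breaks in the drawn structures. C6-C3 drops to a double bond.

What stands at the product end of the path? The drawn product is a neutral molecule with a five-membered ring, made up of C3, C6, C7, N1 and C5. The formal charges of the reactant are gone. N1 is now double-bonded to C7, which keeps its one hydrogen. C5 keeps its two hydrogens and lies between N1 and C3. The tert-butyl group remains on C3 and the methyl group on C6, next to each other across the ring's carbon-carbon double bond.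

At B3LYP-D3(BJ)/def2-SVP in the gas phase: electronic energies, counted from the complex of the two partners; a bond's progress is the share made of its change in Wiberg bond order between the path's two ends. The barrier comes to 14.9 kcal/mol, the reaction energy to -83.3 kcal/mol. The saddle point in numbers: C7-C6 2.42 Å (bond order 0.22) and C5-C3 2.55 Å (bond order 0.20).

On the mean the two forming bonds have come 20% of their way at the saddle point; the 94 steps of its class computed alike show a median of 18%, eight of ten between 15% and 20%: this step lies at the upper edge of that span, within a point of its end. Cut in two at their median reaction energy, -88.7 kcal/mol, these steps part so: the more downhill half has its saddle points at a median of 17%, the other half at 19%: in this class the bonds have come less far at the saddle points of the more downhill steps; this step is of the less downhill half. From class to class: of the 159 classes computed alike, the third whose median reaction energies are the most downhill (-108.0 kcal/mol to -34.6 kcal/mol) has its classes' saddle points at a median of 26%, the middle third 39%, the third at the uphill end (-9.5 kcal/mol to +38.3 kcal/mol) 51%; this step's class, at -88.7 kcal/mol, is of the first third; for related steps textbooks know this direction, the more downhill the earlier the saddle point, as the Hammond postulate. On a next step of this step's class allow for 3 points to either side of the class's median: eight of ten or more of its steps lie within that; less far the more downhill that next step is.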